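`C/[N:2]=[N+:8](\C)[N-:9]C(=O)C(F)(F)F.COC[CH:6]=[CH2:7]>>COC[C@H:6]1[N:9](C(=O)C(F)(F)F)[N:8](C)[N:2](C)[CH2:7]1`

`C/[N:2]=[N+:8](\C)[N-:9]C(=O)C(F)(F)F.C[CH:6]=[CH2:7]>>C[N:2]1[N:8](C)[N:9](C(=O)C(F)(F)F)[C@@H:6](C)[CH2:7]1`

The pair shown is made of two reactions of a single class: each time, from left to right as drawn, a 1,3-dipolar cycloaddition of an azimine to an alkene.

The methoxymethyl member and the methyl member share one left-hand molecule, an azimine: a chain of three nitrogen atoms, N2, N8 and N9. N2 and N8 each carry a methyl group and are joined by a double bond; N8 bears the formal positive charge, and N9 bears the formal negative charge and a trifluoroacetyl group. Beside the azimine stands a terminal alkene with the double bond C7-C6, in which C7 is an unsubstituted methylene end and C6 carries one hydrogen and the group that varies. The right-hand side of each reaction is one molecule, a saturated ring of five atoms in the sequence N2, N8, N9, C6, C7. Two bonds are present there that the left-hand side lacks: N2-C7 forms, and N9-C6 forms. N2-N8 drops to a single bond, C7-C6 drops to a single bond, and the formal charges on N8 and N9 are gone. The varied group stands directly on C6, an atom whose bonds change, on both sides of each reaction. In the methoxymethyl member it is a methoxymethyl group, with its methylene carbon bonded to C6 and its ether oxygen one atom beyond that carbon; in the methyl member it is a single methyl group.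

Both reaction energies are defined alike: the difference between the separate, relaxed molecules of the two sides, with the left-hand side subtracted; only the kind of energy changes; level and medium stay B3LYP-D3(BJ)/def2-SVP and the gas phase; neither kind of energy has structures of its own: structures and harmonic frequencies are those of B3LYP-D3(BJ)/def2-SVP; two reaction energies within 1.0 kcal/mol of each other are too close to call; otherwise the more negative one is named as the lower; in the free energies the temperature is 298.15 K and each molecule is an ideal gas at 1 atm; both reactions join two molecules into one; the entropy lost with the free motion of two molecules enters only the free energy, with a plus sign.

The methoxymethyl member has a reaction energy of -51.5 kcal/mol in electronic energy, the methyl member one of -49.9 kcal/mol; the difference comes to 1.6 kcal/mol, and the lower value belongs to the methoxymethyl member.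

In free energy the methoxymethyl member shows a reaction energy of -31.6 kcal/mol, the methyl member one of -30.0 kcal/mol, so that the methoxymethyl member lies 1.6 kcal/mol lower.

The difference, the methyl member's reaction energy less the methoxymethyl member's, is what a formal exchange would cost or give: the methyl member's reaction forwards together with the methoxymethyl member's backwards.

As the kind of energy changes, the methoxymethyl member's reaction energy shifts by +19.9 kcal/mol, the methyl member's by +19.9 kcal/mol; the difference is +1.6 kcal/mol both times: unchanged to the tenth.

Within the class (300 counted pairs from 222 reactions), the median sizes are 19.1 kcal/mol for the shift of a reaction energy and 0.6 kcal/mol for the change of a difference; in eight pairs out of ten the change stays at 1.0 kcal/mol or less; of 235 pairs with a lower member in electronic energy, that member is still the lower in free energy in 219, the other one in none, and the call is too close in 16; this pair is one of the pairs counted for the class.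

Given a further pair from this class, the difference in electronic energy serves as the estimate in free energy, to within 1.0 kcal/mol eight times out of ten; of the 235 ranked pairs the ranking survives in 219; single reaction energies are shifted at least twice as much, 19.1 kcal/mol against 0.6 kcal/mol in the median; what is measured is the change of the kind of energy, not the error of the harmonic treatment.

The rule holds exactly here: the difference is the same to the tenth at both settings; and the methoxymethyl member keeps the lower reaction energy from electronic energy to free energy.

How often such an estimate holds was counted on some computed cases of the class; for further cases it may hold less often.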